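Question: from the enyne `[CH2:2]=[CH:6][C:4]#[C:5][NH2:9]`, which of two unimolecular paths has which barrier, and what sets their transition states apart?

Read the structure as drawn. An amino group, N9, sits on the alkyne carbon C5. The other alkyne carbon, C4, carries a vinyl group: C6, which bears H6, and beyond it the terminal methylene carbon C2. Both products are drawn with a negative formal charge on C5 and a positive one on N9, and with N9-C5 as a double bond.

Path 1 is `C=[CH:6][C:4]#[C:5][NH2:9]>>C=[C:6]=[CH:4][C-:5]=[NH2+:9]`. Here C6-H6 breaks and C4-H6 forms, and the hydrogen passes from one carbon to its direct neighbour. Path 2 is `[C:4](#[C:5][NH2:9])[CH:6]=[CH2:2]>>[C:4]1([C-:5]=[NH2+:9])=[CH:6][CH2:2]1`. Here C2-C4 forms, and no bond is marked as breaking. The product of path 2 is drawn with a three-membered carbon ring that holds a double bond.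

The forecaster reasoned that both products are alike in kind, each a carbene centre at C5 supported by the amino group. It reasoned that the motion needed to reach them would decide between the paths. The hydrogen shift was expected to be geometrically awkward, with a partly broken bond to hydrogen and scant bonding in return. The forecaster thought that the amino group would give no help to the departing hydrogen. The ring closure was expected to need only a bending motion, since the two carbons are already linked through C6. The forecaster argued that the amino group would support the developing centre at C5 directly on this path. The forecaster expected that the cyclisation would have the lower barrier, by a clear margin.

For the energies, barriers are counted from the minimum at the reactant end of the path; unless something else is named they are given in electronic energy, in the gas phase, at ωB97M-V/def2-TZVP//B3LYP-D3(BJ)/def2-SVP. On the two barriers, the blind forecast that path 2 would have the lower barrier holds: the barrier in electronic energy above the minimum at the reactant end of the path at ωB97M-V/def2-TZVP//B3LYP-D3(BJ)/def2-SVP in the gas phase on path 2, 53.9 kcal/mol, is lower than that on path 1, 69.5 kcal/mol. As to the distance between them: the blind forecast of 15.0 kcal/mol for the gap by which path 2 would lie below the other, both barriers taken in electronic energy above the minimum at the reactant end of the path at ωB97M-V/def2-TZVP//B3LYP-D3(BJ)/def2-SVP in the gas phase, came out 0.6 kcal/mol too small, which counts as a hit.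

Set side by side, the barrier in electronic energy above the minimum at the reactant end of the path at ωB97M-V/def2-TZVP//B3LYP-D3(BJ)/def2-SVP in the gas phase of path 2 lies 15.6 kcal/mol below that of path 1. The computed verdict is that path 2 is favoured over path 1, of the paths computed.

Now the transition states, one question at a time. How far have the bonds come? Here by bond order is meant the Wiberg bond order in the IAO basis, at B3LYP-D3(BJ)/def2-SVP. In the hydrogen shift, C4-H6 has covered 53% of the way to its product bond order at the transition state of path 1, and C6-H6 has covered 58% of the way to its product bond order. The calculation also finds a synchronicity of 0.95 at the transition state of path 1, and the transition state of path 1 is central. In the ring closure, C2-C4 has covered 65% of the way to its product bond order at the transition state of path 2, and the transition state of path 2 is late.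

What of the product sides? There the reaction energy in electronic energy between the minima at the two ends of the path at ωB97M-V/def2-TZVP//B3LYP-D3(BJ)/def2-SVP in the gas phase on path 1, 23.8 kcal/mol, is lower than that on path 2, 41.8 kcal/mol.

How do the barriers look at the level of the geometries? Path 1 has a barrier of 67.2 kcal/mol in electronic energy above the minimum at the reactant end of the path at B3LYP-D3(BJ)/def2-SVP in the gas phase on path 1. Path 2 has a barrier of 52.5 kcal/mol in electronic energy above the minimum at the reactant end of the path at B3LYP-D3(BJ)/def2-SVP in the gas phase on path 2.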